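What do people mean by "the barrier" of this step, when one saddle point can be quoted as several numbers?

Let us start from the drawing, `COC(=O)[C:2](/[CH:7]=[N:4]/c1c(F)c(F)c(F)c(F)c1F)=[N+:3]=[N-:8]>>COC(=O)[c:2]1[cH:7][n:4](-c2c(F)c(F)c(F)c(F)c2F)[n:8][n:3]1`, and from the bonds. N4-N8 is the one bond that forms, and it closes the ring. C7-C2 gains double-bond character. N4-C7 and N3-N8 go the other way in bond order, as does C2-N3 in the drawing, and no bond breaks outright. The ester group stays on C2, and the pentafluorophenyl ring stays on N4. The product carries a five-membered ring.

As drawn, from left to right, this step is a ring closure of an alpha-diazoimine to a 1,2,3-triazole.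

So how high is the saddle point between these two ends? And what becomes of that height when vibrational terms enter, when the level of theory changes, and when a medium surrounds the molecule?

To answer, we need a convention. Unless something else is named, an energy here is an electronic energy at ωB97M-V/def2-TZVP on geometries from B3LYP-D3(BJ)/def2-SVP in the gas phase, and a barrier is counted from the reactant at its lowest located minimum. On that footing the calculation assigns this step a 10.3 kcal/mol barrier in electronic energy above the reactant at its lowest located minimum at ωB97M-V/def2-TZVP//B3LYP-D3(BJ)/def2-SVP in the gas phase.

Now let us walk through the kinds of energy, beginning from that bare electronic value. Zero-point energy is the vibrational energy that a molecule keeps even in its lowest vibrational state. Including it, the step has a 10.0 kcal/mol barrier in electronic energy with zero-point energy above the reactant at its lowest located minimum at ωB97M-V/def2-TZVP//B3LYP-D3(BJ)/def2-SVP in the gas phase. Enthalpy is next, and here the step shows a 9.4 kcal/mol barrier in enthalpy above the reactant at its lowest located minimum at ωB97M-V/def2-TZVP//B3LYP-D3(BJ)/def2-SVP in the gas phase. Free energy comes after that, with a 10.7 kcal/mol barrier in free energy (harmonic, 1 atm) above the reactant at its lowest located minimum at ωB97M-V/def2-TZVP//B3LYP-D3(BJ)/def2-SVP in the gas phase. A different treatment of the low modes brings a 10.6 kcal/mol barrier in free energy (low modes after Grimme, 1 atm) above the reactant at its lowest located minimum at ωB97M-V/def2-TZVP//B3LYP-D3(BJ)/def2-SVP in the gas phase.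

Then we change the standard state. The harmonic treatment now gives a 10.7 kcal/mol barrier in free energy (harmonic, 1 M) above the reactant at its lowest located minimum at ωB97M-V/def2-TZVP//B3LYP-D3(BJ)/def2-SVP in the gas phase. The low-mode treatment gives a 10.6 kcal/mol barrier in free energy (low modes after Grimme, 1 M) above the reactant at its lowest located minimum at ωB97M-V/def2-TZVP//B3LYP-D3(BJ)/def2-SVP in the gas phase.

Next, keep the structures and vary the method. With the saddle point and the minima on both sides kept as optimised at B3LYP-D3(BJ)/def2-SVP, the barrier in electronic energy above the reactant at its lowest located minimum in the gas phase comes to 7.7 kcal/mol at B3LYP-D3(BJ)/def2-SVP, 10.8 kcal/mol at M06-2X/6-31G(d), 12.9 kcal/mol at M06-2X/def2-TZVP and 10.3 kcal/mol at ωB97M-V/def2-TZVP. Against the level of the geometries, in electronic energy in the gas phase, the change from B3LYP-D3(BJ)/def2-SVP to M06-2X/6-31G(d)//B3LYP-D3(BJ)/def2-SVP raises the barrier, counted from the reactant at its lowest located minimum, by 3.1 kcal/mol. Likewise, in electronic energy in the gas phase, the change from B3LYP-D3(BJ)/def2-SVP to M06-2X/def2-TZVP//B3LYP-D3(BJ)/def2-SVP raises the barrier, counted from the reactant at its lowest located minimum, by 5.2 kcal/mol.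

One variation remains, the surrounding medium. For the first solvent, going from the gas phase to a conductor-like polarizable continuum model of acetonitrile at B3LYP-D3(BJ)/def2-SVP, in electronic energy, moves the barrier, counted from the reactant at its lowest located minimum, by 0.4 kcal/mol, which counts as about the same. Beside that, going from the gas phase to the SMD (solvation model based on density) continuum model of acetonitrile at B3LYP-D3(BJ)/def2-SVP, in electronic energy, moves the barrier, counted from the reactant at its lowest located minimum, by 0.5 kcal/mol, which counts as about the same. Turning to the second solvent, going from the gas phase to a conductor-like polarizable continuum model of toluene at B3LYP-D3(BJ)/def2-SVP, in electronic energy, moves the barrier, counted from the reactant at its lowest located minimum, by 0.2 kcal/mol, which counts as about the same. Beside that, going from the gas phase to the SMD (solvation model based on density) continuum model of toluene at B3LYP-D3(BJ)/def2-SVP, in electronic energy, moves the barrier, counted from the reactant at its lowest located minimum, by 0.6 kcal/mol, which counts as about the same.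

That leaves the place where the step leads. The step shows a reaction energy in electronic energy between the minima at the two ends of the path at B3LYP-D3(BJ)/def2-SVP in the gas phase that comes to -8.0 kcal/mol. The step has a reaction energy in electronic energy between the minima at the two ends of the path at ωB97M-V/def2-TZVP//B3LYP-D3(BJ)/def2-SVP in the gas phase that comes to -13.2 kcal/mol.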